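`[CH2:2]=[S+:1][O-:8].FC(F)(F)c1ccc([C:9]#[CH:5])cc1`

Bonds to make, by label: C2-C5 and O8-C9, with C2-S1 and C5-C9 to watch as well, all in `[CH2:2]=[S+:1][O-:8].FC(F)(F)c1ccc([C:9]#[CH:5])cc1>>FC(F)(F)c1ccc([C:9]2=[CH:5][CH2:2][S:1][O:8]2)cc1`.

As drawn, from left to right, this step is a 1,3-dipolar cycloaddition of a sulfine (a thiocarbonyl oxide) to an alkyne.

Left side, two molecules. The sulfine `[CH2:2]=[S+:1][O-:8]` is a chain of three heavy atoms: C2 is a methylene end, doubly bonded to S1, and S1 is singly bonded to O8. As drawn, S1 carries a formal plus charge and O8 a formal minus charge. The alkyne `[CH:5]#[C:9]c1ccc(C(F)(F)F)cc1` has a terminal triple bond, C5-C9. C5 carries the one hydrogen; C9 carries the benzene ring, and the trifluoromethyl group stands para to C9 on that ring.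

Right side, one molecule: `FC(F)(F)c1ccc([C:9]2=[CH:5][CH2:2][S:1][O:8]2)cc1`, a five-membered ring with no formal charges, running from C9 to C5, C2, S1, O8 and back to C9.

Now the new bonds, one at a time. C2-C5 joins the methylene end of the sulfine to the hydrogen-bearing end of the alkyne. O8-C9 joins the oxygen to the alkyne carbon that holds the benzene ring. Note the pairing as drawn: carbon to carbon at one end, oxygen to carbon at the other.

Nothing is lost outright: no atom leaves, and the product holds every atom of both molecules. What goes is multiple bonding. C2-S1 drops to a single bond. C5-C9, a triple bond on the left, is a double bond on the right, inside the new ring.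

A reaction energy here is the product side's energy less the reactant side's, taken between the separate, relaxed molecules of the two sides; the class is one in which two molecules become one; the level is B3LYP-D3(BJ)/def2-SVP in the gas phase, for geometries and harmonic frequencies too; each species counts as an ideal gas at 1 atm, 298.15 K. A correction of +16.4 kcal/mol leads from this step's reaction energy of -66.5 kcal/mol in electronic energy to -50.1 kcal/mol in free energy. Two molecules end as one, so free motion has turned into vibration: the entropy term alone comes to +12.6 kcal/mol; beside the entropy term stands +3.8 kcal/mol of zero-point energy and thermal enthalpy. Over 22,021 computed steps of every class in which two molecules become one (up to 28 non-hydrogen atoms), the median of the corrections is +18.1 kcal/mol and four in five fall between +16.1 kcal/mol and +19.7 kcal/mol; where no class is known, add 18.1 kcal/mol to the electronic reaction energy and keep a margin of 2.0 kcal/mol. That margin comes from the classes counted, most of them cycloadditions, and does not hold for every class: many steps that join two molecules add only about 15 kcal/mol. Counting this class alone, 679 steps give a median correction of +17.8 kcal/mol, four in five between +16.3 kcal/mol and +19.2 kcal/mol; this step's own correction lies inside that range. With the class known, add 17.8 kcal/mol to a further step's electronic reaction energy to get the one in free energy, with a margin of 1.5 kcal/mol, that range's farthest reach from its median; such a margin covers the correction alone and says nothing of how accurate either reaction energy is. On this step, by the count of molecules alone, -66.5 kcal/mol plus 18.1 kcal/mol gives -48.4 kcal/mol, 1.7 kcal/mol from the computed -50.1 kcal/mol: inside the count's margin of 2.0 kcal/mol. By the class's rule the estimate is -66.5 kcal/mol plus 17.8 kcal/mol, or -48.7 kcal/mol: a gap of 1.4 kcal/mol to the computed -50.1 kcal/mol, inside that rule's margin of 1.5 kcal/mol; of the two the class's rule lands nearer. A basis as small as def2-SVP describes oxidised sulfur poorly. This step's electronic reaction energy is better taken from ωB97M-V/def2-TZVP, which on the same geometries gives -53.2 kcal/mol.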